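Which bonds change in `CC(C)(C)OC(=O)[C@@:9]1(C)[CH2:8][C:6](=O)[O:4]1>>CC(C)(C)OC(=O)[C:9](C)=[CH2:8].O=[C:6]=[O:4]`, and how high is the barrier?

Start with what sits on the ring atoms as drawn, before thinking about the arrow at all. The reactant `CC(C)(C)OC(=O)[C@@:9]1(C)[CH2:8][C:6](=O)[O:4]1` has a four-membered ring made of C9, C8, C6 and O4. C9 carries no hydrogen: besides its two ring bonds, to C8 and to O4, it holds a methyl group and a tert-butyl ester group. C9 is also the stereocentre of the molecule. Next to it stands C8, a plain methylene carbon with two hydrogens. C8 is joined to C6, the carbonyl carbon of the lactone, which bears an oxygen outside the ring. O4 closes the ring by linking C6 back to C9.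

Now read across the arrow, one atom at a time. On the right stand `[CH2:8]=[C:9](C)C(=O)OC(C)(C)C` and `O=[C:6]=[O:4]`. The ring has been split into two pairs of atoms. C8 and C9 stay joined and end up in the unsaturated ester, with C8 as its methylene end. C6 and O4 stay joined and end up in carbon dioxide, where C6 keeps the oxygen it carried outside the ring. Two ring bonds must therefore be lost, the two that join one pair to the other: C8-C6 breaks and C9-O4 breaks. The two ring bonds that survive are the ones inside each pair: C8-C9 rises to a double bond and O4-C6 rises to a double bond. The methyl group and the ester group stay on C9, and the two hydrogens stay on C8. C9 carries a double bond in the product, so the stereocentre is gone. The tert-butyl group keeps all its bonds.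

Energies are electronic, at B3LYP-D3(BJ)/def2-SVP; the barrier is counted from the minimum at the reactant end of the path; each number in a solvent rests on single points at the gas-phase geometries and is set against the gas phase; 0.5 kcal/mol or less counts as about the same. For this step the calculation finds a barrier of 34.4 kcal/mol in the gas phase. For acetonitrile, the conductor-like model lowers the barrier by 1.7 kcal/mol; SMD lowers it by 1.6 kcal/mol. For toluene, the conductor-like model lowers the barrier by 0.8 kcal/mol; SMD lowers it by 0.7 kcal/mol. Of the two solvents in the conductor-like model, acetonitrile gives the lower barrier, by 0.9 kcal/mol. The charges are IAO charges. The labelled atoms are the four ring atoms as drawn, C9, C8, C6 and O4, and at them C8-C6 and C9-O4 break and C8-C9 and O4-C6 rise to double bonds. Signs aside, the labelled atoms bear 0.27 e more charge at the transition state than at the reactant end of the path. In every 100 steps computed alike whose labelled atoms bear over 0.10 e more charge, signs aside, at the transition state, acetonitrile in the conductor-like model lowers the barrier in 64, raises it in 15 and leaves it about the same in 21: this step belongs to the 64 with the lower barrier; in SMD acetonitrile lowers this step's barrier.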